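`FC(F)(F)[C:1]([CH:3]=[CH2:9])=[CH2:2].O=C1CC[CH:6]=[C:7]1Br`

Six atoms make up the ring of the reacting atoms at the saddle point: C1, C2, C7, C6, C9 and C3. That transition state is exo. Now I read the structures. The diene `[CH2:9]=[CH:3][C:1](=[CH2:2])C(F)(F)F` has a chain of four carbons, C2, C1, C3 and C9, with double bonds at each end of the chain. The trifluoromethyl group stands on C1. The partner `O=C1CC[CH:6]=[C:7]1Br` is a five-membered ring with a ketone. Its double bond joins C6 and C7. C7 carries the bromine and is bonded to the carbonyl carbon.

I join the ends of the chain to that double bond. C9-C6 forms. C2-C7 forms. That makes two new bonds. C3-C1 rises to a double bond. C9-C3 drops to a single bond. C1-C2 drops to a single bond. C6-C7 drops to a single bond. The product `O=C1CC[C@@H:6]2[CH2:9][CH:3]=[C:1](C(F)(F)F)[CH2:2][C@:7]12Br` has the bromine on C7 and the trifluoromethyl group on C1.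

The calculation located the saddle point and the minima on both sides at B3LYP-D3(BJ)/def2-SVP. I take that as my base level. Every other level here is a single point on those optimised structures. So my questions are plain. How high is the saddle point? How much energy separates the two sides? What does each further level give, and what is its shift?

I fix the convention now: what follows is electronic energy at B3LYP-D3(BJ)/def2-SVP in the gas phase wherever nothing else is named, with each barrier counted from the separated molecules. On the way to the saddle point the step faces a barrier in electronic energy above the separated molecules at B3LYP-D3(BJ)/def2-SVP in the gas phase that comes to 14.2 kcal/mol. From start to end it shows a -46.8 kcal/mol reaction energy in electronic energy between the separate, relaxed molecules of the two sides at B3LYP-D3(BJ)/def2-SVP in the gas phase.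

I go on one level at a time, and I begin with the level that shares my base level's basis set. The saddle point now carries a barrier in electronic energy above the separated molecules at ωB97X-D/def2-SVP//B3LYP-D3(BJ)/def2-SVP in the gas phase that comes to 18.7 kcal/mol. The two ends give a -53.2 kcal/mol reaction energy in electronic energy between the separate, relaxed molecules of the two sides at ωB97X-D/def2-SVP//B3LYP-D3(BJ)/def2-SVP in the gas phase. I note the shift: in electronic energy in the gas phase, the change from B3LYP-D3(BJ)/def2-SVP to ωB97X-D/def2-SVP//B3LYP-D3(BJ)/def2-SVP raises the barrier, counted from the separated molecules, by 4.5 kcal/mol.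

Two levels remain, and they share a basis set of their own. I take the first of them next. The saddle point stands at a barrier in electronic energy above the separated molecules at PBE0-D3(BJ)/def2-TZVP//B3LYP-D3(BJ)/def2-SVP in the gas phase that comes to 15.8 kcal/mol. The two ends come out with a -48.8 kcal/mol reaction energy in electronic energy between the separate, relaxed molecules of the two sides at PBE0-D3(BJ)/def2-TZVP//B3LYP-D3(BJ)/def2-SVP in the gas phase. I note this shift too: in electronic energy in the gas phase, the change from B3LYP-D3(BJ)/def2-SVP to PBE0-D3(BJ)/def2-TZVP//B3LYP-D3(BJ)/def2-SVP raises the barrier, counted from the separated molecules, by 1.7 kcal/mol.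

The last one on my list comes now. Here the step has a barrier in electronic energy above the separated molecules at ωB97M-V/def2-TZVP//B3LYP-D3(BJ)/def2-SVP in the gas phase that comes to 20.9 kcal/mol. Its two ends give a -46.9 kcal/mol reaction energy in electronic energy between the separate, relaxed molecules of the two sides at ωB97M-V/def2-TZVP//B3LYP-D3(BJ)/def2-SVP in the gas phase. One shift is left to write down: in electronic energy in the gas phase, the change from B3LYP-D3(BJ)/def2-SVP to ωB97M-V/def2-TZVP//B3LYP-D3(BJ)/def2-SVP raises the barrier, counted from the separated molecules, by 6.7 kcal/mol.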